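Groups first, as drawn in `C[C:1]#[N+:8][CH-:9][C:2](F)=[CH2:4]>>C[C:1]1=[N:8][CH:9]=[C:2](F)[CH2:4]1`: a methyl group on C1, a fluorine on C2, one hydrogen on C9 and two hydrogens on C4. The step drawn here, read from left to right, is a 1,5-electrocyclisation of a C-vinyl nitrile ylide.

The reactant `[CH2:4]=[C:2](F)[CH-:9][N+:8]#[C:1]C` is an open chain, and its backbone runs C1, N8, C9, C2, C4. C1 carries the methyl group and a triple bond to N8. N8 has the formal positive charge and no substituent, and a single bond links it to C9. C9 has the formal negative charge and its one hydrogen, and a single bond links it to C2. C2 holds the fluorine and a double bond to C4, the methylene end of the chain. The fluorine therefore sits on an inner atom of the backbone, next to that methylene end, while the methyl group sits on C1, the opposite end. C1 and C4 are the two ends of the backbone, and no bond joins them in the reactant.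

Now the bonds. C1-C4 forms, and this is the one new bond between atoms that were unconnected. C1-N8 drops from a triple to a double bond. C2-C4 drops to a single bond. C9-C2 rises to a double bond. What is new in the product `C[C:1]1=[N:8][CH:9]=[C:2](F)[CH2:4]1` is a five-membered ring with one nitrogen in it and no formal charges. C1 now bears the methyl group and the ring nitrogen, C2 bears the fluorine on a ring double bond, and C4 is a ring methylene.

The geometries come from B3LYP-D3(BJ)/def2-SVP; the barriers, electronic energies in the gas phase, count from the reactant at its lowest located minimum. This step's barrier is 15.1 kcal/mol at M06-2X/def2-TZVP and 12.0 kcal/mol at ωB97M-V/def2-TZVP: it moves by -3.1 kcal/mol. Among the 66 steps of its class computed alike the median move is -2.8 kcal/mol; between -3.2 kcal/mol and -2.6 kcal/mol lie eight of ten: this step lies inside that span. For a next step of this class computed alike: add the class's median to the barrier at M06-2X/def2-TZVP and allow for 0.4 kcal/mol: in eight of ten or more of these steps the sum lay that near the barrier at ωB97M-V/def2-TZVP. For this step too the sum came within the allowance: 12.3 kcal/mol, 0.3 kcal/mol from its barrier at ωB97M-V/def2-TZVP; without the median added the miss is 3.1 kcal/mol; this step is itself among the 66 steps counted.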